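`c1ccc([C:5]#[N+:1][CH2-:7])cc1.FC(F)(F)C[C:8]#[CH:9]>>FC(F)(F)C[C:8]1=[CH:9][C:5](c2ccccc2)=[N:1][CH2:7]1`

`c1ccc([C:5]#[N+:1][CH2-:7])cc1.COCC[C:8]#[CH:9]>>COCC[C:8]1=[CH:9][C:5](c2ccccc2)=[N:1][CH2:7]1`

One class holds both reactions shown: taken from left to right as drawn, either one is a 1,3-dipolar cycloaddition of a nitrile ylide to an alkyne.

Same in both members: the left-hand side holds the nitrile ylide, with a phenyl ring on C5, C5 triple-bonded to N1, and N1 bonded to the methylene end C7, plus a terminal alkyne, C8 triple-bonded to C9. Formal charges on the ylide: plus on N1, minus on C7. In the trifluoromethyl member, C8 carries a methylene that bears the trifluoromethyl group. In the methoxymethyl member, C8 carries a methylene that bears the methoxymethyl group.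

The right-hand side of each member is one neutral molecule: a five-membered ring with one nitrogen in it. N1, C5, C9, C8 and C7 are its ring atoms, in that sequence. Two bonds form, the same two in both members: C5-C9 and C7-C8. No pair of atoms bonded on the left stands unbonded on the right. C9-C8 is drawn triple on the left and double on the right, the triple bond between C5 and N1 is drawn double on the right, and the formal charges on N1 and C7 are gone.

The one group that is changed: trifluoromethyl in one member, methoxymethyl in the other. On both sides of each reaction it sits on the methylene attached to C8, further off than the atoms whose bonds change and the atoms next to them, with that methylene between it and C8.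

One definition serves both members: right-hand side less left-hand side, taken between the separate, relaxed molecules of the two sides; reaction energies are ranked with their signs, the more negative being the lower, and not ranked at 1.0 kcal/mol or less apart; the four reaction energies are electronic energies, computed for the gas phase; reactants and products keep the structures optimised at B3LYP-D3(BJ)/def2-SVP, at whichever level their energy is computed.

For the reaction energy at B3LYP-D3(BJ)/def2-SVP the calculation returns -95.6 kcal/mol for the trifluoromethyl member and -94.7 kcal/mol for the methoxymethyl member: a difference of 0.9 kcal/mol, too close to call.

At B3LYP-D3(BJ)/def2-TZVP the reaction energy of the trifluoromethyl member is -89.2 kcal/mol and that of the methoxymethyl member -87.8 kcal/mol; the difference comes to 1.4 kcal/mol, and the lower value belongs to the trifluoromethyl member.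

The difference, the methoxymethyl member's reaction energy less the trifluoromethyl member's, is itself a reaction energy: that of a formal exchange, the methoxymethyl member's reaction run forwards and the trifluoromethyl member's run backwards.

The shifts from B3LYP-D3(BJ)/def2-SVP to B3LYP-D3(BJ)/def2-TZVP are +6.4 kcal/mol (the trifluoromethyl member) and +6.9 kcal/mol (the methoxymethyl member); that takes the difference from +0.9 kcal/mol to +1.4 kcal/mol: a change of 0.5 kcal/mol.

From 305 reactions of this class 330 pairs were formed and counted: by size, reaction energies shift by 5.7 kcal/mol in the median and differences change by 0.3 kcal/mol; eight in ten differences change by no more than 0.6 kcal/mol; ranking is possible at B3LYP-D3(BJ)/def2-SVP for 193 pairs: at B3LYP-D3(BJ)/def2-TZVP the ranking comes out the same in 174, opposite in none, too close to call in 19; this pair was itself counted for the class.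

Given a further pair from this class, carry the difference at B3LYP-D3(BJ)/def2-SVP over unchanged; eight times out of ten the difference at B3LYP-D3(BJ)/def2-TZVP lies within 0.6 kcal/mol of that; of the 193 ranked pairs the ranking survives in 174; for a single reaction energy the median shift is 5.7 kcal/mol: at least twice a difference's 0.3 kcal/mol; the accuracy of either level is not what these counts test.

In this pair the difference changes by 0.5 kcal/mol, within the rule's 0.6 kcal/mol; the call is too close at B3LYP-D3(BJ)/def2-SVP; at B3LYP-D3(BJ)/def2-TZVP the lower reaction energy belongs to the trifluoromethyl member.

How often such an estimate holds was counted on some computed cases of the class; for further cases it may hold less often.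

With the geometries unchanged, a better level, ωB97M-V/def2-TZVP, gives reaction energies of -97.9 kcal/mol for the trifluoromethyl member and -96.6 kcal/mol for the methoxymethyl member.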